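A: To the forecaster the two structures were a swap of neighbours. The forecaster pictured the formyl carbon and a hydrogen trading places on adjacent carbons, with each migrating group expected to bridge the two carbons at the saddle point.

B: Let me read the drawing myself. The reactant is `CC[CH2:6][C@@H:5](C)[CH:1]=O` and the product is `CC[CH:6]([CH:1]=O)[CH2:5]C`. C6-H6 breaks and C5-C1 breaks. C5-H6 forms and C6-C1 forms. The reacting atoms make a ring of four atoms. What did the forecaster make of the balance between the two sides?

A: The forecaster reasoned that both sides are saturated aldehydes with the same number and kind of bonds. It reasoned that the energy change should therefore be close to nothing, so that the transition state would be central.

B: And the height of the barrier?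

A: The forecaster argued that a carbon-carbon and a carbon-hydrogen bond would have to be given up at once, which should be costly. It thought that a bridging hydrogen would be tolerable, while a bridging carbon was expected to be awkward. The forecaster judged that the carbonyl pi system should take up some electron density and that the alkyl groups might help somewhat. Even so, a very high barrier was expected.

B: What about the geometry?

A: The forecaster reasoned that a carbon bridging two carbons should keep a long forming contact to C6. It thought that a bridging hydrogen would sit close to both partners, so that the stretch of the breaking bond to hydrogen should be limited.

B: Then the geometry of the calculation. Where do these bonds stand in the reactant?

A: The calculation gives a C6-H6 distance of 1.09 Å in the reactant as the data set optimised it and a C5-C1 distance of 1.51 Å. The saddle point shows lengths of 1.26 Å for C6-H6 and 1.58 Å for C5-C1 and 1.29 Å for C5-H6 and 1.56 Å for C6-C1 at the transition state. The vibrational analysis there gives a single imaginary frequency of 778i cm-1.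

B: How far has each bond changed at that point? Say what you mean by the terms.

A: In what comes next, by bond order is meant the Wiberg bond order in the IAO basis, by charge the IAO charge, at B3LYP-D3(BJ)/def2-SVP on the data set's geometries. For the two bonds to hydrogen the calculation gives C6-H6 with a bond order of 0.45 at the transition state and C5-H6 with a bond order of 0.42. For the two bonds to the formyl carbon it gives C5-C1 with a bond order of 0.78 and C6-C1 with a bond order of 0.81. On the carbon pair: C5-C1 has made 20% of its change in bond order, and C6-C1 has made 82% of its change in bond order. Over the whole set, the four forming and breaking bonds have made 50% of their change in bond order on average.

B: Does the migrating hydrogen change in charge?

A: The calculation gives H6 with a charge of 0.12 e in the reactant as the data set optimised it, and beside it stands H6 with a charge of 0.25 e at the transition state.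

B: Now the energies. Name the convention.

A: For all of them, barriers are counted from the reactant as the data set optimised it; unless something else is named they are given in electronic energy with zero-point energy, in the gas phase, at ωB97X-D3/def2-TZVP. Bond orders, charges and any energy named at B3LYP-D3(BJ)/def2-SVP are ours, on the geometries of the data set of Grambow, Pattanaik and Green; the energies at ωB97X-D3/def2-TZVP are that set's own; it checked that the motion of the imaginary mode fits the bonds that change, and it reports no path followed down from the saddle point. The data set lists this step in the opposite direction: the side told here as the reactant is the one that it lists as the product, and the barrier told here is counted from the data set's own energies of the saddle point and of that side. The calculation gives a barrier of 83.9 kcal/mol in electronic energy with zero-point energy at ωB97X-D3/def2-TZVP in the gas phase (above the reactant as the data set optimised it).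

B: And the balance of the two sides, with the way back?

A: The calculation gives a -1.0 kcal/mol reaction energy in electronic energy with zero-point energy at ωB97X-D3/def2-TZVP in the gas phase (between the two sides as the data set optimised them). For the back reaction it gives a reverse barrier of 84.9 kcal/mol in electronic energy with zero-point energy at ωB97X-D3/def2-TZVP in the gas phase (above the product as the data set optimised it).

B: Then the verdicts, item by item. The barrier?

A: On the barrier: the blind forecast of 62.0 kcal/mol for the barrier in electronic energy with zero-point energy at ωB97X-D3/def2-TZVP in the gas phase (above the reactant as the data set optimised it) came out 21.9 kcal/mol too low.

B: The position of the transition state?

A: On the position: the blind forecast that the transition state would be central holds: the transition state is central.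

B: The bond to hydrogen that breaks?

A: On that length: the blind forecast of 1.35 Å for C6-H6 at the transition state came out 0.09 Å too long, which counts as a hit.

B: And the new bond to the formyl carbon?

A: On that length: the forecast of 2.05 Å for C6-C1 came out 0.49 Å too long.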